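Right, class, start with the bonds in `[CH:7]#[N+:4][CH2-:9].CC(=O)OC[C:8]#[C:5]C>>CC(=O)OC[C:8]1=[C:5](C)[CH:7]=[N:4][CH2:9]1`: C7-C5 and C9-C8 form, and no bond is drawn as breaking. Look at where the new bonds go. In `[CH:7]#[N+:4][CH2-:9]`, C7 carries one hydrogen and is triply bonded to N4, which bears the formal positive charge, while C9 is the methylene end with the formal negative charge. In `C[C:5]#[C:8]COC(C)=O`, C5 bears the methyl group and C8 bears the methylene that carries the acetate ester. C5-C8 is drawn triple there and double in `CC(=O)OCC1=C(C)C=NC1`, and C7-N4 likewise drops from triple to double. The product holds a ring of five atoms.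

As drawn, from left to right, this step is a 1,3-dipolar cycloaddition of a nitrile ylide to an alkyne.

So how high is the pass on the way there? And when somebody says "the barrier", which number do they mean? You can quote one saddle point in several ways, so let us fix the convention: the level is ωB97M-V/def2-TZVP//B3LYP-D3(BJ)/def2-SVP in the gas phase and the energies are given in electronic energy, unless something else is named; a barrier is counted from the separated molecules. Begin there: the saddle point has a 9.4 kcal/mol barrier in electronic energy above the separated molecules at ωB97M-V/def2-TZVP//B3LYP-D3(BJ)/def2-SVP in the gas phase.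

Now walk through the kinds of energy, one at a time. Take the zero-point term, and you read a 10.7 kcal/mol barrier in electronic energy with zero-point energy above the separated molecules at ωB97M-V/def2-TZVP//B3LYP-D3(BJ)/def2-SVP in the gas phase. What about enthalpy? The calculation places the saddle point at a 10.1 kcal/mol barrier in enthalpy above the separated molecules at ωB97M-V/def2-TZVP//B3LYP-D3(BJ)/def2-SVP in the gas phase.

The free energy of activation is the free-energy difference between the transition state and the reactants in their standard state. What does that make of our step? You now have a 23.3 kcal/mol barrier in free energy (harmonic, 1 atm) above the separated molecules at ωB97M-V/def2-TZVP//B3LYP-D3(BJ)/def2-SVP in the gas phase. Turn to the treatment of the low modes, and the figure reads as a 23.1 kcal/mol barrier in free energy (low modes after Grimme, 1 atm) above the separated molecules at ωB97M-V/def2-TZVP//B3LYP-D3(BJ)/def2-SVP in the gas phase. And the standard state? Switch it, and the harmonic route gives a 21.4 kcal/mol barrier in free energy (harmonic, 1 M) above the separated molecules at ωB97M-V/def2-TZVP//B3LYP-D3(BJ)/def2-SVP in the gas phase. Keep that standard state and retreat the low modes, and you arrive at a 21.2 kcal/mol barrier in free energy (low modes after Grimme, 1 M) above the separated molecules at ωB97M-V/def2-TZVP//B3LYP-D3(BJ)/def2-SVP in the gas phase.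

Now keep the structures and vary the method. Here are the values side by side: on the geometries optimised at B3LYP-D3(BJ)/def2-SVP, the saddle point's and those of the minima on both sides, the barrier in electronic energy above the separated molecules in the gas phase comes to 7.1 kcal/mol at B3LYP-D3(BJ)/def2-SVP, 8.4 kcal/mol at B3LYP-D3(BJ)/def2-TZVP, 6.3 kcal/mol at PBE0-D3(BJ)/def2-SVP, 9.8 kcal/mol at ωB97X-D/6-311+G(d,p) and 9.4 kcal/mol at ωB97M-V/def2-TZVP. Which way does each one move? Keeping the functional, set against B3LYP-D3(BJ)/def2-SVP, B3LYP-D3(BJ)/def2-TZVP//B3LYP-D3(BJ)/def2-SVP raises the barrier, counted from the separated molecules, by 1.3 kcal/mol, both in electronic energy in the gas phase. With another functional, set against B3LYP-D3(BJ)/def2-SVP, PBE0-D3(BJ)/def2-SVP//B3LYP-D3(BJ)/def2-SVP moves the barrier, counted from the separated molecules, by 0.8 kcal/mol, which counts as about the same, both in electronic energy in the gas phase. And for the third comparison, set against B3LYP-D3(BJ)/def2-SVP, ωB97X-D/6-311+G(d,p)//B3LYP-D3(BJ)/def2-SVP raises the barrier, counted from the separated molecules, by 2.7 kcal/mol, both in electronic energy in the gas phase.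

Where does the step lead? The path ends with a -85.1 kcal/mol reaction energy in electronic energy between the minima at the two ends of the path at B3LYP-D3(BJ)/def2-SVP in the gas phase. It also shows a -90.0 kcal/mol reaction energy in electronic energy between the minima at the two ends of the path at ωB97M-V/def2-TZVP//B3LYP-D3(BJ)/def2-SVP in the gas phase.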